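`C=C/[CH:1]=[N+:7](/C)[CH2-:9].C[C:4]#[C:2]c1ccoc1`

How does exchanging the 3-furyl group on C2 of `C[C:4]#[C:2]c1ccoc1` for the oxazol-2-yl group of `CC#Cc1ncco1` alter the step that joins each alkyne to `C=C/[CH:1]=[N+:7](\[CH2-:9])C`?

Two bonds have to be made, C1-C4 and C9-C2, as the reaction of the 3-furyl member shows: `C=C/[CH:1]=[N+:7](/C)[CH2-:9].C[C:4]#[C:2]c1ccoc1>>C=C[C@@H:1]1[N:7](C)[CH2:9][C:2](c2ccoc2)=[C:4]1C`. No bond is drawn as breaking outright. C1-N7 drops to a single bond, and the triple bond C4-C2 ends as a double bond. The new bonds close a ring of five atoms: C1, N7, C9, C2 and C4.

The one change stands on C2, an atom that gains a bond. In the 3-furyl member, the ring carbon bonded to C2 is flanked by two further ring carbons. In the oxazol-2-yl member, it lies between the ring nitrogen and the ring oxygen. Everything else is common to both members: C4 carries a methyl group, C1 a vinyl group and N7 a methyl group.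

What happens to the barrier? What happens at the transition state to C9-C2, the bond at the changed atom, and to C1-C4, the bond at its neighbour? Where does the step end?

Energies are given in electronic energy at ωB97M-V/def2-TZVP//B3LYP-D3(BJ)/def2-SVP in the gas phase and a barrier is counted from the complex of the two partners, unless something else is named. The calculation finds that going from the 3-furyl member to the oxazol-2-yl member lowers the barrier in electronic energy above the complex of the two partners at ωB97M-V/def2-TZVP//B3LYP-D3(BJ)/def2-SVP in the gas phase by 1.7 kcal/mol, from 9.2 kcal/mol to 7.5 kcal/mol.

For the transition states themselves, the charges are IAO charges and the bond orders are of Wiberg's kind, in the IAO basis, at B3LYP-D3(BJ)/def2-SVP. The transition state is early in both members. The bond to look at now is C9-C2. In the optimised structures, C9-C2 at the transition state of the 3-furyl member, 2.34 Å, is shorter than that bond at the transition state of the oxazol-2-yl member, 2.41 Å. Then comes C1-C4, which reaches the methyl-bearing carbon C4, next to C2. Here, C1-C4 at the transition state of the oxazol-2-yl member, 2.63 Å, is longer than that bond at the transition state of the 3-furyl member, 2.55 Å. Within each structure, C9-C2 at the transition state of the 3-furyl member, 2.34 Å, is shorter than C1-C4, 2.55 Å, and C9-C2 at the transition state of the oxazol-2-yl member, 2.41 Å, is shorter than C1-C4, 2.63 Å.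

What charge do the two carbons of the former triple bond carry? For the carbon with the group, the charge on C2 at the transition state of the oxazol-2-yl member, -0.13 e, is more negative than that at the transition state of the 3-furyl member, -0.10 e. At the neighbouring position, the charge on C4 at the transition state of the oxazol-2-yl member, -0.01 e, is more positive than that at the transition state of the 3-furyl member, -0.06 e. Across the other two reacting carbons, the two members are about the same in the charge on C1 and the charge on C9, all at the transition state.

The step ends in the five-membered rings of `C=C[C@H:1]1[C:4](C)=[C:2](c2ccoc2)[CH2:9][N:7]1C` and `C=C[C@@H:1]1[C:4](C)=[C:2](c2ncco2)[CH2:9][N:7]1C`, where C4-C2 is the ring double bond. In the calculation, the reaction energy in electronic energy between the minima at the two ends of the path at ωB97M-V/def2-TZVP//B3LYP-D3(BJ)/def2-SVP in the gas phase for the oxazol-2-yl member, -77.9 kcal/mol, is lower than that for the 3-furyl member, -74.9 kcal/mol.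

The calculation behind the geometries has a barrier for the 3-furyl member of 8.6 kcal/mol in electronic energy above the complex of the two partners at B3LYP-D3(BJ)/def2-SVP in the gas phase. The same calculation comes to a barrier for the oxazol-2-yl member of 7.8 kcal/mol in electronic energy above the complex of the two partners at B3LYP-D3(BJ)/def2-SVP in the gas phase.

Does the barrier go along with the C1-C4 distance at the transition state?

In this pair the lower barrier in electronic energy above the complex of the two partners at ωB97M-V/def2-TZVP//B3LYP-D3(BJ)/def2-SVP in the gas phase goes with the longer C1-C4 distance at the transition state.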